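What sits on the reacting atoms of `C[C:5](=O)[O:2]/[C:8](C)=[C:7](/C(F)(F)F)[C:1](C(F)(F)F)=[O:6]>>C[C:5](=O)[O:6]/[C:1](C(F)(F)F)=[C:7](/C(F)(F)F)[C:8](C)=[O:2]`? C5 is the carbonyl carbon of an acetyl group: it bears a methyl group and a doubly bonded oxygen, and its single bond runs to O2. O2 links this acetyl group to C8, so the left end of the reactant is an enol ester. C8 bears a methyl group and stands in a double bond to C7. C7 bears a trifluoromethyl group and a single bond to C1. C1 bears the second trifluoromethyl group and a double bond to O6, which makes the right end a ketone. The double bond between C7 and C8 is drawn with O2 and C1 cis to each other.

How are the two oxygens connected? The chain from O2 to O6 runs through C8, C7 and C1, three carbons in all, and C5 stands on O2 at one end of it.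

What has to happen to reach the product? In `C[C:5](=O)[O:6]/[C:1](=[C:7](\[C:8](C)=[O:2])C(F)(F)F)C(F)(F)F` the acetyl group stands on O6, so C5 has passed from one end of the chain to the other. One bond to C5 forms and one bond to C5 breaks. The chain changes its pattern of double bonds as well: the carbon-carbon double bond now lies between C1 and C7, and the ketone now lies at C8. The enol ester oxygen thus stands on the carbon with a trifluoromethyl group in the product, and the ketone carbon bears the methyl group.

How high is the saddle point of this transfer? Each number in a solvent rests on single points at the gas-phase geometries, in electronic energy at B3LYP-D3(BJ)/def2-SVP, and is set against the gas phase; the barrier is counted from the minimum at the reactant end of the path; up to 0.5 kcal/mol counts as about the same. For this transfer the calculation finds a barrier of 11.4 kcal/mol in the gas phase.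

With the conductor-like model, acetonitrile raises the barrier by 0.4 kcal/mol; toluene raises it by 0.2 kcal/mol: both count as about the same as in the gas phase. With SMD, acetonitrile lowers the barrier by 0.1 kcal/mol; toluene lowers it by 0.3 kcal/mol: both count as about the same as in the gas phase. Which of the two continuum models is used, the conductor-like one or SMD, moves the barrier by no more than 0.5 kcal/mol for either solvent.

Which atoms take part in the step? The charges are IAO charges. The labelled atoms are the acetyl carbon C5, the oxygens O2 and O6, and the chain carbons C8, C7 and C1: O6-C5 forms, O2-C5 breaks, C1-C7 rises to a double bond, C8-O2 rises to a double bond, O6-C1 drops to a single bond and C7-C8 drops to a single bond. The labelled atoms bear 0.13 e more charge, whatever its sign, at the transition state than at the reactant end of the path. In every 100 steps computed alike whose labelled atoms bear over 0.10 e more charge, signs aside, at the transition state, acetonitrile in the conductor-like model lowers the barrier in 62, raises it in 17 and leaves it about the same in 21: this step belongs to the 21 with about the same barrier; in SMD acetonitrile leaves this step's barrier about the same.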